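`CO[C:4](=[CH2:3])[CH2:9][CH2:5][C:7](c1ccccc1)=[CH2:1]`

A methoxy group sits on C4 and a phenyl group on C7 in the step `CO[C:4](=[CH2:3])[CH2:9][CH2:5][C:7](c1ccccc1)=[CH2:1]>>CO[C:4]([CH2:3][CH2:1][C:7](c1ccccc1)=[CH2:5])=[CH2:9]`. The step drawn here, read from left to right, is a Cope rearrangement.

What does the reactant look like around these two carbons? It is an open chain of six carbons running C3, C4, C9, C5, C7, C1. The ends of the chain, C3 and C1, are methylene ends, C3 double-bonded to C4 and C1 double-bonded to C7. Between C4 and C7 lie two methylene groups, C9 and C5, joined by a single bond. C4 and C7 carry no hydrogen; the four other chain atoms carry two hydrogens each.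

Which bonds change? The single bond in the middle of the chain is lost: C9-C5 breaks. The two methylene ends become joined: C3-C1 forms. In the same step C3-C4 drops to a single bond, C7-C1 drops to a single bond, C4-C9 rises to a double bond and C5-C7 rises to a double bond.

What shape do the reacting atoms take at the saddle point? All six chain carbons are reacting atoms, and there they form a ring of six atoms, a chair.

What is new in the product? C3 and C1 now stand as the two methylene groups in the middle of the chain, and C9 and C5 are its methylene ends, while the methoxy group remains on C4 and the phenyl group on C7. Stripped of its labels, the product is the same compound as the reactant: `C=C(CCC(=C)c1ccccc1)OC`.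

Geometries from B3LYP-D3(BJ)/def2-SVP; on them electronic energies in the gas phase, barriers from the reactant at its lowest located minimum. Between B3LYP-D3(BJ)/def2-SVP and ωB97M-V/def2-TZVP this step's barrier moves by +6.8 kcal/mol: from 32.6 kcal/mol to 39.4 kcal/mol. The 506 steps of its class computed alike show +7.2 kcal/mol in the median for that change, eight of ten between +5.5 kcal/mol and +9.3 kcal/mol: this step lies inside that span. For a next step of this class computed alike: add the class's median to the barrier at B3LYP-D3(BJ)/def2-SVP and allow for 2.1 kcal/mol: so near the sum came to the barrier at ωB97M-V/def2-TZVP in eight of ten or more of these steps. On this step itself 32.6 kcal/mol with the median added gives 39.8 kcal/mol, 0.4 kcal/mol from the 39.4 kcal/mol at ωB97M-V/def2-TZVP: within that allowance.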